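Which bonds have to be made and broken in `FC(F)(F)[C:9]#[N+:6][O-:8].C[C:7](C)=[CH2:5]>>C[C:7]1(C)[C:9](C(F)(F)F)=[N:6][O:8][CH2:5]1`?

As drawn, from left to right, this step is a 1,3-dipolar cycloaddition of a nitrile oxide to an alkene.

C9-C7 and O8-C5 are the two bonds that form, and no bond breaks outright. C7-C5, the double bond of the alkene, drops to a single bond. C9-N6 is drawn as a triple bond on the left and as a double bond on the right.

What are the two molecules on the left? The nitrile oxide `[O-:8][N+:6]#[C:9]C(F)(F)F` has the chain C9, N6, O8, with a formal plus charge on N6 and a formal minus charge on O8. The alkene `[CH2:5]=[C:7](C)C` has C5 and C7 as its two doubly bonded carbons.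

What sits at the reacting atoms? C9 carries a trifluoromethyl group, C7 carries two methyl groups, and C5 carries two hydrogens.

What is the molecule on the right? The product `C[C:7]1(C)[CH2:5][O:8][N:6]=[C:9]1C(F)(F)F` has no formal charges and holds a ring of five atoms, in the sequence C7, C9, N6, O8, C5. In it C7 has four carbon neighbours, and C5 has one carbon and one oxygen beside its two hydrogens.

The comparison is of electronic energies in the gas phase; one set of geometries, optimised at B3LYP-D3(BJ)/def2-SVP, serves both levels; a reaction energy is the difference between the separate, relaxed molecules of the two sides. For this step the calculation gives a reaction energy of -47.6 kcal/mol at B3LYP-D3(BJ)/def2-SVP and of -42.6 kcal/mol at B3LYP-D3(BJ)/def2-TZVP, a shift of +5.0 kcal/mol. In this class, with 1,539 steps counted, the median shift is +4.4 kcal/mol, with eight of ten between +3.3 kcal/mol and +5.6 kcal/mol; among those counted, this step lies inside that span. For a further step in this class, the class's rule gives its reaction energy at B3LYP-D3(BJ)/def2-TZVP as the one at B3LYP-D3(BJ)/def2-SVP plus 4.4 kcal/mol, usually to within 1.2 kcal/mol, that span's farthest reach from its median; such a margin covers the move from one level to the other and says nothing of the error left at the second. Applied to this step, the rule turns -47.6 kcal/mol into -43.2 kcal/mol (plus 4.4 kcal/mol), against -42.6 kcal/mol at B3LYP-D3(BJ)/def2-TZVP; the difference, 0.6 kcal/mol, is inside the margin.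

How often such an estimate holds was counted on some computed cases of the class; for further cases it may hold less often.

With the geometries unchanged, a better level, ωB97M-V/def2-TZVP, gives this step a reaction energy of -54.4 kcal/mol.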